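`c1cc([C@H:9]2[CH:7]=[CH:3][CH2:1]2)ccn1`

The question is what the group on C9 does to the opening of a cyclobutene to a diene, comparing the 4-pyridyl member `[CH:3]1=[CH:7][C@H:9](c2ccncc2)[CH2:1]1` with the benzyl member `[CH:3]1=[CH:7][C@H:9](Cc2ccccc2)[CH2:1]1`. In the 4-pyridyl member the group sits directly on C9, an atom that loses a bond; in the benzyl member a methylene carbon stands between C9 and the phenyl ring. Both reactants are drawn with a four-membered ring carrying one double bond. Across the step C9-C1 breaks, C9-C7 and C3-C1 each rise to a double bond, and C7-C3 drops to a single bond, as `c1cc([C@H:9]2[CH:7]=[CH:3][CH2:1]2)ccn1>>c1cc(/[CH:9]=[CH:7]/[CH:3]=[CH2:1])ccn1` and `c1ccc(C[C@H:9]2[CH:7]=[CH:3][CH2:1]2)cc1>>c1ccc(C/[CH:9]=[CH:7]/[CH:3]=[CH2:1])cc1` show.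

From the structures the forecaster reasoned that an aryl ring bound directly to C9 could align its π system with the emerging diene in the transition state. It judged the 4-pyridyl ring to be π-accepting and thought that it would delocalize the electron density developing at the rotating terminus. The forecaster reasoned that the methylene carbon would insulate the phenyl ring from C9 and that the benzyl group would behave as a simple alkyl group. The forecaster expected the 4-pyridyl member to have the lower barrier, and it judged the gap from what replacing an alkyl group with a conjugating aryl group at the rotating terminus should do.

For the energies that come next, barriers are counted from the reactant at its lowest located minimum; unless something else is named they are given in electronic energy, in the gas phase, at ωB97M-V/def2-TZVP//B3LYP-D3(BJ)/def2-SVP. The blind forecast that the 4-pyridyl member would have the lower barrier holds: the barrier in electronic energy above the reactant at its lowest located minimum at ωB97M-V/def2-TZVP//B3LYP-D3(BJ)/def2-SVP in the gas phase for the benzyl member, 35.7 kcal/mol, is higher than that for the 4-pyridyl member, 32.1 kcal/mol. As for the size of the gap, the blind forecast of 4.0 kcal/mol for the gap by which the 4-pyridyl member would lie below the other, both barriers taken in electronic energy above the reactant at its lowest located minimum at ωB97M-V/def2-TZVP//B3LYP-D3(BJ)/def2-SVP in the gas phase, came out 0.4 kcal/mol too large, which counts as a hit. In the calculation, the barrier in electronic energy above the reactant at its lowest located minimum at ωB97M-V/def2-TZVP//B3LYP-D3(BJ)/def2-SVP in the gas phase of the 4-pyridyl member lies 3.6 kcal/mol below that of the benzyl member.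

Now the transition state of each member. By bond order is meant the Wiberg bond order in the IAO basis, by charge the IAO charge, at B3LYP-D3(BJ)/def2-SVP. The bond to ask about is C9-C1, on the carbon that carries the group. The two members are about the same in the share of its change in bond order that C9-C1 has made and the charge on C1, all at the transition state. The atom bearing the group is C9, and here the charge on C9 at the transition state of the 4-pyridyl member, -0.12 e, is more negative than that at the transition state of the benzyl member, -0.09 e. On the position along the path, the transition state is central in both members. The step ends at the dienes `C=C/C=C/c1ccncc1` and `C=C/C=C/Cc1ccccc1`, where the reaction energy in electronic energy between the separate, relaxed molecules of the two sides at ωB97M-V/def2-TZVP//B3LYP-D3(BJ)/def2-SVP in the gas phase for the benzyl member, -9.8 kcal/mol, is higher than that for the 4-pyridyl member, -11.4 kcal/mol.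

The two barriers can also be read at the level of the geometries. The barrier in electronic energy above the reactant at its lowest located minimum at B3LYP-D3(BJ)/def2-SVP in the gas phase for the 4-pyridyl member, 28.1 kcal/mol, is lower than that for the benzyl member, 33.4 kcal/mol.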